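Which bonds have to change on the way through `CO[C@@:2]1(c2ccco2)[CH:7]=[CH:5][C:8]1=O>>CO/[C:2](c1ccco1)=[CH:7]/[CH:5]=[C:8]=O`? One bond breaks, C8-C2, the ring bond between the carbonyl carbon and the carbon that carries the methoxy group and the furan ring. No bond forms as drawn. C8-C5 rises to a double bond. C7-C2 rises to a double bond. C5-C7 drops to a single bond. The four-membered ring of the reactant is gone in the product, while the furan ring stays as drawn. As drawn, from left to right, this step is an electrocyclic ring opening of a cyclobutenone to a vinylketene.

Before anyone quotes a barrier for this step, a sceptic wants several things settled. How high is the saddle point over its starting minimum? Does that height stay put when the bare electronic energy gives way to other kinds of energy? Do the treatment of the low modes and the standard state touch it? And where does the step end?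

Any height needs a reference. Barriers are counted from the minimum at the reactant end of the path; unless something else is named they are given in electronic energy, in the gas phase, at ωB97M-V/def2-TZVP//B3LYP-D3(BJ)/def2-SVP. On that footing the calculation finds a barrier in electronic energy above the minimum at the reactant end of the path at ωB97M-V/def2-TZVP//B3LYP-D3(BJ)/def2-SVP in the gas phase that comes to 25.6 kcal/mol.

That figure leaves out the vibrations of the molecule. What happens once they enter? The next kind of energy to test is the one that carries the zero-point term. The step then has a barrier in electronic energy with zero-point energy above the minimum at the reactant end of the path at ωB97M-V/def2-TZVP//B3LYP-D3(BJ)/def2-SVP in the gas phase that comes to 23.9 kcal/mol.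

What about heat? The enthalpy of activation is the heat content of the saddle point minus that of the starting minimum, with thermal energy and the pressure-volume term included on both sides. For this step the calculation arrives at a barrier in enthalpy above the minimum at the reactant end of the path at ωB97M-V/def2-TZVP//B3LYP-D3(BJ)/def2-SVP in the gas phase that comes to 24.0 kcal/mol.

Free energy is the next question to put. The computed answer is a barrier in free energy (harmonic, 1 atm) above the minimum at the reactant end of the path at ωB97M-V/def2-TZVP//B3LYP-D3(BJ)/def2-SVP in the gas phase that comes to 23.8 kcal/mol.

Does the handling of the low modes alter that? The step shows a barrier in free energy (low modes after Grimme, 1 atm) above the minimum at the reactant end of the path at ωB97M-V/def2-TZVP//B3LYP-D3(BJ)/def2-SVP in the gas phase that comes to 23.8 kcal/mol.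

The standard state is the last thing to test. The harmonic treatment then gives a barrier in free energy (harmonic, 1 M) above the minimum at the reactant end of the path at ωB97M-V/def2-TZVP//B3LYP-D3(BJ)/def2-SVP in the gas phase that comes to 23.8 kcal/mol. The low-mode treatment gives a barrier in free energy (low modes after Grimme, 1 M) above the minimum at the reactant end of the path at ωB97M-V/def2-TZVP//B3LYP-D3(BJ)/def2-SVP in the gas phase that comes to 23.8 kcal/mol.

Where does the step lead? The path ends with a -6.7 kcal/mol reaction energy in electronic energy between the minima at the two ends of the path at ωB97M-V/def2-TZVP//B3LYP-D3(BJ)/def2-SVP in the gas phase. The step shows a -13.8 kcal/mol reaction energy in electronic energy between the minima at the two ends of the path at B3LYP-D3(BJ)/def2-SVP in the gas phase.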